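The bonds to be made in `CC(C)[C:5]([C:2](C)=[O:8])=[C:3]=[O:10].C[C:6]#[C:1]C>>CC(C)[c:5]1[c:2](C)[o:8][c:6](C)[c:1](C)[c:3]1=[O:10]` are O8-C6 and C3-C1, and no bond breaks outright. All other changes are changes of bond order, and they can be read from the two drawings. The first reactant, `C[C:2](=[O:8])[C:5](=[C:3]=[O:10])C(C)C`, is a ketene. C3 is its middle carbon, doubly bonded to both C5 and O10. C5 carries the isopropyl group and is joined by a single bond to C2, the carbonyl carbon of the acetyl group, whose oxygen is O8. The second reactant, `C[C:6]#[C:1]C`, is an alkyne with a triple bond C6-C1 and one methyl group on each of these carbons. The atoms O8, C2, C5 and C3 make up a chain of four, and its two ends are the atoms that take up the alkyne: O8 bonds to C6, and C3 bonds to C1. The two alkyne carbons bridge the ends of the chain, so a ring closes. The product, `C[c:6]1[o:8][c:2](C)[c:5](C(C)C)[c:3](=[O:10])[c:1]1C`, holds a ring of six atoms, running O8, C2, C5, C3, C1, C6 and back to O8. The valences can be checked atom by atom. O8 gives up its double bond to C2 and holds two single bonds, to C2 and C6. C3 keeps its double bond to O10, which is drawn double on both sides, and now has single bonds to C5 and C1. C2 and C5 become the double bond of the ring, and C6 and C1 the other one. The alkyne carries the same group at both ends, so exchanging C6 and C1 gives the same product. The calculation treats the whole change as a single step with one saddle point. How high does that saddle point lie?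

Energies are electronic, at B3LYP-D3(BJ)/def2-SVP; the barrier is counted from the complex of the two partners; each number in a solvent rests on single points at the gas-phase geometries and is set against the gas phase; 0.5 kcal/mol or less counts as about the same. In the calculation, the step has a barrier of 21.4 kcal/mol in the gas phase. The conductor-like model raises the barrier by 1.2 kcal/mol in acetonitrile and raises it by 0.6 kcal/mol in toluene. SMD raises the barrier by 1.7 kcal/mol in acetonitrile and raises it by 0.7 kcal/mol in toluene. The conductor-like model and SMD lie within 0.5 kcal/mol of each other in the barrier, for each solvent. The charges are IAO charges. The labelled atoms are the acetyl oxygen O8 and its carbon C2, the isopropyl-bearing carbon C5, the ketene carbon C3 with its oxygen O10, and the alkyne carbons C6 and C1; at them O8-C6 and C3-C1 form, O8-C2 and C5-C3 drop to single bonds, C2-C5 rises to a double bond, and C6-C1 is drawn triple in the reactant and double in the product. At the transition state the labelled atoms bear about as much charge, signs aside, as at the reactant end of the path. In every 100 steps computed alike whose labelled atoms bear about as much charge, signs aside, at the transition state, acetonitrile in the conductor-like model lowers the barrier in 46, raises it in 18 and leaves it about the same in 36: this step belongs to the 18 with the higher barrier; in SMD acetonitrile raises this step's barrier.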